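`O=[S@@:7]1[O:4][CH2:5][CH:3]=[CH:2][C@H:1]1C1CCC1`

C1 carries a cyclobutyl group and is bonded to S7 in the ring. S7 holds an oxo oxygen besides its ring bond to O4. O4 is bonded to C5, a methylene carbon, and C5 is bonded to C3. C2 and C3 share the ring's one carbon-carbon double bond, and C2 is bonded to C1. The ring as drawn has six atoms.

The reaction as drawn is `O=[S@@:7]1[O:4][CH2:5][CH:3]=[CH:2][C@H:1]1C1CCC1>>O=[S:7]=[O:4].C1CC(/[CH:1]=[CH:2]/[CH:3]=[CH2:5])C1`. As drawn, from left to right, this step is a retro-hetero-Diels-Alder loss of sulfur dioxide from a sultine to a diene.

Two bonds break, C1-S7 and C5-O4. C1-C2 and C3-C5 each rise to a double bond, C2-C3 drops to a single bond, and O4-S7 rises to a double bond.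

How high is the saddle point between these two ends? What follows is electronic energy at ωB97M-V/def2-TZVP on geometries from B3LYP-D3(BJ)/def2-SVP in the gas phase wherever nothing else is named, with each barrier counted from the reactant at its lowest located minimum. The calculation places the step at a barrier of 28.2 kcal/mol in electronic energy above the reactant at its lowest located minimum at ωB97M-V/def2-TZVP//B3LYP-D3(BJ)/def2-SVP in the gas phase.

Does that number stay put when the kind of energy changes? The opening entry on the ladder is a barrier of 26.4 kcal/mol in electronic energy with zero-point energy above the reactant at its lowest located minimum at ωB97M-V/def2-TZVP//B3LYP-D3(BJ)/def2-SVP in the gas phase. Next on the ladder stands a barrier of 26.6 kcal/mol in enthalpy above the reactant at its lowest located minimum at ωB97M-V/def2-TZVP//B3LYP-D3(BJ)/def2-SVP in the gas phase. Then comes a barrier of 26.1 kcal/mol in free energy (harmonic, 1 atm) above the reactant at its lowest located minimum at ωB97M-V/def2-TZVP//B3LYP-D3(BJ)/def2-SVP in the gas phase. The treatment of the low modes is the following change, and it gives a barrier of 26.1 kcal/mol in free energy (low modes after Grimme, 1 atm) above the reactant at its lowest located minimum at ωB97M-V/def2-TZVP//B3LYP-D3(BJ)/def2-SVP in the gas phase.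

What remains is the reference state. A standard state names the fixed concentration or pressure at which the free energy of each species is counted. With that reference changed, the harmonic treatment shows a barrier of 26.1 kcal/mol in free energy (harmonic, 1 M) above the reactant at its lowest located minimum at ωB97M-V/def2-TZVP//B3LYP-D3(BJ)/def2-SVP in the gas phase. The low-mode treatment on the same reference shows a barrier of 26.1 kcal/mol in free energy (low modes after Grimme, 1 M) above the reactant at its lowest located minimum at ωB97M-V/def2-TZVP//B3LYP-D3(BJ)/def2-SVP in the gas phase.

What do these corrections come to at the level of the geometries themselves? Going from electronic energy to electronic energy with zero-point energy at B3LYP-D3(BJ)/def2-SVP in the gas phase lowers the barrier, counted from the reactant at its lowest located minimum, by 1.8 kcal/mol. Going from electronic energy to enthalpy at B3LYP-D3(BJ)/def2-SVP in the gas phase lowers the barrier, counted from the reactant at its lowest located minimum, by 1.6 kcal/mol. Going from electronic energy to free energy (harmonic, 1 atm) at B3LYP-D3(BJ)/def2-SVP in the gas phase lowers the barrier, counted from the reactant at its lowest located minimum, by 2.1 kcal/mol.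

How does the barrier move when the geometries stay and the level of theory changes? On the geometries optimised at B3LYP-D3(BJ)/def2-SVP, the saddle point's and those of the minima on both sides, the barrier in electronic energy above the reactant at its lowest located minimum in the gas phase comes to 20.6 kcal/mol at B3LYP-D3(BJ)/def2-SVP, 17.5 kcal/mol at B3LYP-D3(BJ)/def2-TZVP, 27.0 kcal/mol at PBE0-D3(BJ)/def2-SVP, 27.0 kcal/mol at ωB97X-D/def2-TZVP and 28.2 kcal/mol at ωB97M-V/def2-TZVP.

And what is each change worth, step by step, against the level of the geometries? The comparison within one functional runs as follows: in electronic energy in the gas phase, the change from B3LYP-D3(BJ)/def2-SVP to B3LYP-D3(BJ)/def2-TZVP//B3LYP-D3(BJ)/def2-SVP lowers the barrier, counted from the reactant at its lowest located minimum, by 3.1 kcal/mol. A second comparison gives its own figure: in electronic energy in the gas phase, the change from B3LYP-D3(BJ)/def2-SVP to PBE0-D3(BJ)/def2-SVP//B3LYP-D3(BJ)/def2-SVP raises the barrier, counted from the reactant at its lowest located minimum, by 6.4 kcal/mol. In the third comparison, in electronic energy in the gas phase, the change from B3LYP-D3(BJ)/def2-SVP to ωB97X-D/def2-TZVP//B3LYP-D3(BJ)/def2-SVP raises the barrier, counted from the reactant at its lowest located minimum, by 6.4 kcal/mol.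

Where does the step lead?

The path ends with a reaction energy of 7.9 kcal/mol in electronic energy between the minima at the two ends of the path at B3LYP-D3(BJ)/def2-SVP in the gas phase.

The path ends with a reaction energy of 5.2 kcal/mol in electronic energy between the minima at the two ends of the path at ωB97M-V/def2-TZVP//B3LYP-D3(BJ)/def2-SVP in the gas phase.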